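In the diene `C/[CH:8]=[CH:6]/[CH:4]=[CH:1]/OC(C)=O` the reacting terminus C1 bears the oxygen of an acetate ester and the other terminus, C8, bears a methyl group. In the alkyne `[CH:2]#[C:9]C#N` the carbon C9 carries a cyano group and C2 carries only hydrogen. The bonds C8-C2 and C1-C9 form, and the product `CC(=O)O[C@H]1C=C[C@@H](C)C=C1C#N` contains a six-membered carbon ring. At the transition state the reacting atoms form a ring of six.

The forecaster reasoned that the ester oxygen pushes electron density into the diene while the cyano group should pull density out of the alkyne. It reasoned that this complementary pairing should bring the barrier below that of an unsubstituted pair. It thought that the methyl group and the bending of the linear alkyne would add some cost again. For the reaction energy the forecaster argued that two pi bonds are exchanged for two sigma bonds, which should release much energy. It expected the lost conjugation between ester oxygen and diene to trim that release.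

A convention comes before any number: energies are given in electronic energy at ωB97M-V/def2-TZVP//B3LYP-D3(BJ)/def2-SVP in the gas phase, unless something else is named, and a barrier is counted from the separated molecules. For this saddle point the calculation yields a barrier in electronic energy above the separated molecules at ωB97M-V/def2-TZVP//B3LYP-D3(BJ)/def2-SVP in the gas phase that comes to 15.5 kcal/mol. The blind forecast of 22.0 kcal/mol for the barrier in electronic energy above the separated molecules at ωB97M-V/def2-TZVP//B3LYP-D3(BJ)/def2-SVP in the gas phase came out 6.5 kcal/mol too high. Across the whole step there is a reaction energy of -65.2 kcal/mol in electronic energy between the separate, relaxed molecules of the two sides at ωB97M-V/def2-TZVP//B3LYP-D3(BJ)/def2-SVP in the gas phase. On this second quantity, the blind forecast of -48.0 kcal/mol for the reaction energy in electronic energy between the separate, relaxed molecules of the two sides at ωB97M-V/def2-TZVP//B3LYP-D3(BJ)/def2-SVP in the gas phase came out 17.2 kcal/mol too high.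

The same saddle point carries other numbers once the kind of energy is changed. With vibrations in their ground state included, going from electronic energy to electronic energy with zero-point energy at B3LYP-D3(BJ)/def2-SVP in the gas phase raises the barrier, counted from the separated molecules, by 1.3 kcal/mol. For the thermal step, going from electronic energy to enthalpy at B3LYP-D3(BJ)/def2-SVP in the gas phase moves the barrier, counted from the separated molecules, by 0.3 kcal/mol, which counts as about the same. The free energy comes next, and going from electronic energy to free energy (harmonic, 1 atm) at B3LYP-D3(BJ)/def2-SVP in the gas phase raises the barrier, counted from the separated molecules, by 13.8 kcal/mol. With the low modes treated separately the result is a barrier in free energy (low modes after Grimme, 1 atm) above the separated molecules at ωB97M-V/def2-TZVP//B3LYP-D3(BJ)/def2-SVP in the gas phase that comes to 29.1 kcal/mol. The standard state of a free energy for dissolved species is a fixed reference concentration for every species, in place of a fixed reference pressure. Under that state the computed value is a barrier in free energy (low modes after Grimme, 1 M) above the separated molecules at ωB97M-V/def2-TZVP//B3LYP-D3(BJ)/def2-SVP in the gas phase that comes to 27.2 kcal/mol.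

The remaining choice is the starting point of the count. The two partners form a complex, and from it the optimised structures give a barrier in electronic energy above the complex of the two partners at ωB97M-V/def2-TZVP//B3LYP-D3(BJ)/def2-SVP in the gas phase that comes to 17.1 kcal/mol.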